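The bonds to be made in `C[c:7]1[n:2][cH:10][cH:9][n:1][n:8]1.CC(=O)[C:3](C)=[CH2:11]>>CC(=O)[C@:3]1(C)[C@@:7]2(C)[N:2]=[CH:10][C@H:9]([N:1]=[N:8]2)[CH2:11]1` are C7-C3 and C9-C11, and as drawn none has to break outright. Everything else is a change of order among bonds that stay.

The left-hand reactant is a triazine, a six-membered ring of three carbons and three nitrogens with one methyl group. Read round the ring, the atoms run C7, N2, C10, C9, N1, N8 and back to C7. C7 carries the methyl group, C9 and C10 carry one hydrogen each, and C7 and C9 stand opposite each other. The right-hand reactant is a ketone whose acetyl group stands on an alkene carbon: C3 bears that group and a methyl group, and its double bond runs to the terminal methylene carbon C11.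

The new bonds join the two ends of that alkene to the two opposite ring carbons: C3 bonds to C7, and C11 bonds to C9. In this pairing C3 and C7, the two carbons without hydrogen, become neighbours, and so do C9 and C11, the two that keep theirs. C3-C11 drops to a single bond. In the ring, C7-N8, C7-N2, N1-C9 and C10-C9 each drop to a single bond, and N8-N1 and N2-C10 each rise to a double bond.

The product thus has C7 and C9 as bridgeheads, linked by three bridges of two atoms each: N2 and C10, N8 and N1, C3 and C11. Any two of the bridges close a six-membered ring with the bridgeheads. C3, C7 and C9 are drawn as stereocentres. The acetyl group on C3 and the methyl groups on C3 and C7 appear in no bond change.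

No structure was relaxed in a solvent: each number there rests on single points at the gas-phase geometries and is set against the gas phase; energies are electronic, at B3LYP-D3(BJ)/def2-SVP, the barrier counted from the complex of the two partners; 0.5 kcal/mol or less counts as about the same. The calculation finds a barrier of 24.4 kcal/mol in the gas phase for this step. In acetonitrile the conductor-like model lowers the barrier by 1.0 kcal/mol and SMD lowers it by 0.9 kcal/mol. In toluene the conductor-like model lowers the barrier by 0.5 kcal/mol and SMD raises it by 0.1 kcal/mol: both count as about the same as in the gas phase. Between the two solvents in the conductor-like model the barrier differs by 0.5 kcal/mol, which counts as about the same. The charges are IAO charges. The labelled atoms are the ring atoms C7, N2, C10, C9, N1 and N8 of the triazine and the alkene carbons C3 and C11; at them C7-C3 and C9-C11 form, C3-C11, C7-N8, N1-C9, C7-N2 and C10-C9 drop to single bonds, and N8-N1 and N2-C10 rise to double bonds. At the transition state the labelled atoms bear about as much charge, signs aside, as at the reactant end of the path. Take 100 steps computed alike whose labelled atoms bear about as much charge, signs aside, at the transition state: acetonitrile in the conductor-like model lowers the barrier in 51 of them, leaves it about the same in 33 and raises it in 16; this step is among the 51 with the lower barrier; in SMD acetonitrile lowers this step's barrier.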